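`CC[C:2]#[N+:3][N-:7]c1ccccc1.CS[C:8]#[CH:9]>>CC[c:2]1[n:3][n:7](-c2ccccc2)[c:8](SC)[cH:9]1`

`CC[C:2]#[N+:3][N-:7]c1ccccc1.CO[C:8]#[CH:9]>>CC[c:2]1[n:3][n:7](-c2ccccc2)[c:8](OC)[cH:9]1`

The two reactions drawn here belong to one class: read from left to right, each is a 1,3-dipolar cycloaddition of a nitrile imine to an alkyne.

What stays the same in both reactions is the nitrile imine `CC[C:2]#[N+:3][N-:7]c1ccccc1`, a chain of three atoms. C2 carries an ethyl group and is triply bonded to N3, which bears a formal positive charge. N3 is singly bonded to N7, which bears a formal negative charge and carries a phenyl ring. The partner in each reaction is a terminal alkyne, `[CH:9]#[C:8]SC` in the methylthio member and `[CH:9]#[C:8]OC` in the methoxy member. In both, C8 and C9 are joined by a triple bond, and C9 carries a hydrogen atom. Two bonds form in each reaction, C2-C9 and N7-C8, and no bond is drawn as breaking. C2-N3 and C9-C8, drawn as triple bonds in the reactants, are ring bonds in the products. The one group that is changed stands directly on C8, an atom that gains a bond: a methylthio group, attached through sulfur, in the methylthio member, and a methoxy group, attached through oxygen, in the methoxy member. Each product is a pyrazole, with a five-membered ring. Around that ring, C2 bears the ethyl group, N7 the phenyl ring, C9 a hydrogen atom and C8 the group that is changed. That group and the phenyl ring therefore stand on neighbouring ring atoms.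

A gap is called only where it is larger than 1.0 kcal/mol; the energies at both levels rest on the geometries optimised at B3LYP-D3(BJ)/def2-SVP; for either member a barrier is the height above the separated molecules; electronic energy and the gas phase hold for every barrier here.

The methylthio member comes to a barrier of 6.8 kcal/mol at M06-2X/def2-TZVP, the methoxy member to one of 9.1 kcal/mol: the two lie 2.3 kcal/mol apart, and the methylthio member has the lower barrier.

The barriers at ωB97M-V/def2-TZVP are 5.4 kcal/mol for the methylthio member and 7.0 kcal/mol for the methoxy member: the two lie 1.6 kcal/mol apart, and the methylthio member has the lower barrier.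

The barriers move by -1.4 kcal/mol for the methylthio member and by -2.1 kcal/mol for the methoxy member between M06-2X/def2-TZVP and ωB97M-V/def2-TZVP: the gap (the methoxy member's barrier less the methylthio member's) goes from +2.3 kcal/mol to +1.6 kcal/mol and so moves by 0.7 kcal/mol.

With 97 pairs of 120 reactions of this class counted, by size, the median move is 1.6 kcal/mol for a barrier and 0.2 kcal/mol for a gap, and eight gaps of ten move by 0.6 kcal/mol or less; counted over the 60 pairs whose gap is called at M06-2X/def2-TZVP: the same order at ωB97M-V/def2-TZVP in 56, the other order in none, too close to call in 4; the count holds this pair too.

For a further pair of this class, the gap at ωB97M-V/def2-TZVP is estimated as the gap at M06-2X/def2-TZVP, plus or minus 0.6 kcal/mol in eight cases of ten; a barrier by itself moves by 1.6 kcal/mol in the median, at least twice as far as a gap (0.2 kcal/mol); what is counted is how the change of level carries through a pair, not the error of either level.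

This pair's gap moves by 0.7 kcal/mol, beyond the 0.6 kcal/mol that eight of ten keep; the order of the two holds, with the methylthio member the lower at M06-2X/def2-TZVP as at ωB97M-V/def2-TZVP.

How often such an estimate holds was counted on some computed cases of the class; for further cases it may hold less often.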